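In `C[C:4](/[CH:6]=[C:5](/Cl)[CH:7]=[CH2:2])=[C:3]=O>>C[C:4]1=[CH:6][C:5](Cl)=[CH:7][CH2:2][C:3]1=O`, the left-hand molecule carries a methyl group on C4, which stands next to the ketene carbon C3, and a chlorine atom on C5, while its open end is the terminal methylene carbon C2, joined to C7. The step drawn here, read from left to right, is a six-electron ring closure of a dienylketene to a cyclohexa-2,4-dienone. C3, bearing the oxygen, and C2 are the two terminal carbons of an open run of six carbon atoms. The product is a six-membered ring of carbon atoms with a ketone group. The new bond is C3-C2, which closes the ring. No link between two atoms is lost outright. C3-C4 drops to a single bond, C6-C5 drops to a single bond and C7-C2 drops to a single bond; C4-C6 rises to a double bond and C5-C7 rises to a double bond. On the product side, C3 is a ketone carbon bonded to C4 and C2, and C2 is a ring methylene carbon. Reaction energies are differences between the reactant and the product, each at its lowest located minimum; the two levels differ in how the energy is computed, not in the structures: the geometries are those of B3LYP-D3(BJ)/def2-SVP; all energies are electronic energies in the gas phase. For this step the calculation gives a reaction energy of -29.3 kcal/mol at M06-2X/def2-TZVP and of -31.4 kcal/mol at ωB97M-V/def2-TZVP; that is a shift of -2.1 kcal/mol. Within the class, over 127 counted steps, the median shift is -2.3 kcal/mol and eight of ten fall between -3.1 kcal/mol and -1.8 kcal/mol; this step is among those counted and lies inside that span. As to a further step of the class, take 2.3 kcal/mol off the value at M06-2X/def2-TZVP, and the result estimates that step's reaction energy at ωB97M-V/def2-TZVP, usually to within 0.8 kcal/mol, that span's farthest reach from its median; such a margin covers the move from one level to the other and says nothing of the error left at the second. On this step: -29.3 kcal/mol less 2.3 kcal/mol gives -31.6 kcal/mol, against -31.4 kcal/mol at ωB97M-V/def2-TZVP; the difference, 0.2 kcal/mol, is inside the margin.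

How often such an estimate holds was counted on some computed cases of the class; for further cases it may hold less often.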